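`CN(C)C(=O)[CH:3]=[N+:6]=[N-:5].C[C:4]#[C:2]c1ccoc1`

Which bonds have to be made when these two molecules join into one ring?

Two bonds have to be made, C3-C4 and N5-C2, and you can read them off the reaction as drawn: `CN(C)C(=O)[CH:3]=[N+:6]=[N-:5].C[C:4]#[C:2]c1ccoc1>>CN(C)C(=O)[C@H:3]1[N:6]=[N:5][C:2](c2ccoc2)=[C:4]1C`. The step drawn here, read from left to right, is a 1,3-dipolar cycloaddition of a diazo compound to an alkyne.

Let us go through the drawing slowly, atom by atom. On the left stands the diazo compound `CN(C)C(=O)[CH:3]=[N+:6]=[N-:5]`. Its chain of three atoms runs C3, N6, N5. C3 carries one hydrogen and the dimethylamide group, N6 bears the formal positive charge and N5 bears the formal negative charge. Beside it stands the alkyne `C[C:4]#[C:2]c1ccoc1`. Its two triple-bonded carbons are C4, which carries a methyl group, and C2, which carries the furan ring.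

Now match the ends. C3, at one end of the chain, is joined to C4 in the drawn ring, and N5, at the other end, is joined to C2. The new ring holds five atoms: C3, N6, N5, C2 and C4.

What about the bonds already there? None of them is drawn as broken outright. C3-N6 drops to a single bond. C4-C2 is a triple bond on the left of the arrow and a double bond in the ring. N6-N5 is drawn as a double bond on both sides. The methyl group stays on C4, and the furan ring stays on C2.

With the drawing read, we can turn to the calculation, and two conventions come in here. The level is B3LYP-D3(BJ)/def2-SVP in the gas phase, the energies are given in electronic energy and a barrier is counted from the complex of the two partners, unless something else is named. By bond order is meant the Wiberg bond order in the IAO basis, by charge the IAO charge.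

Now we walk along the path from the reactant end. The path has a single stage.

Where does the transition state lie? The transition state lies at 31% of the stretch of the path in which the bonds change.

How high does it stand? The calculation gives a barrier that comes to 24.4 kcal/mol in electronic energy above the complex of the two partners at B3LYP-D3(BJ)/def2-SVP in the gas phase. Beside it stands a barrier that comes to 26.5 kcal/mol in electronic energy above the complex of the two partners at ωB97M-V/def2-TZVP//B3LYP-D3(BJ)/def2-SVP in the gas phase.

How far has the making of the new bonds come at the transition state? At the transition state the two forming bonds stand, on average, at 27% of their change in bond order; under 40% counts as early and over 60% as late, so it is early; the per cent of the stretch measures something else, the place on the way.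

Keep your eye on C3-C4 and N5-C2 as we go on along the path. The point at 49% of the stretch of the path in which the bonds change has an electronic energy at B3LYP-D3(BJ)/def2-SVP in the gas phase of 18.7 kcal/mol above the complex of the two partners, with 1.99 Å for C3-C4 (bond order 0.59), 2.16 Å for N5-C2 (0.49).

Stay with C3-C4 and N5-C2. The point at 96% of that stretch has an energy of -25.9 kcal/mol, with 1.54 Å for C3-C4 (bond order 0.98), 1.59 Å for N5-C2 (0.97).

The path goes on beyond the point at 96% of that stretch: the energy there is still 15.4 kcal/mol above the minimum at the product end of the path. The step has a reaction energy that comes to -41.3 kcal/mol in electronic energy between the minima at the two ends of the path at B3LYP-D3(BJ)/def2-SVP in the gas phase.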